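Look at `C[CH2:8][C@H:2](C(F)(F)F)[O:9][CH:1]=[O:7]>>C/[CH:8]=[CH:2]\C(F)(F)F.[O:9]=[CH:1][OH:7]`. What sits at the reacting atoms? C2 carries the trifluoromethyl group, one hydrogen and the ester oxygen O9; its neighbour C8 carries a methyl group and two hydrogens, one of them named H8. As drawn, from left to right, this step is an ester pyrolysis (syn elimination of an acid from a carboxylic or carbonic ester).

The left side is one molecule, the formate ester `C[CH2:8][C@@H:2]([O:9][CH:1]=[O:7])C(F)(F)F`, with O9 joined to the formyl carbon C1 and with O7 as the carbonyl oxygen on C1. What stands on the right? Two molecules: the alkene `C/[CH:8]=[CH:2]\C(F)(F)F`, drawn cis, with the methyl group on C8 and the trifluoromethyl group on C2, and formic acid `[O:9]=[CH:1][OH:7]`. Which bond is new? H8-O7 forms, as H8 passes from C8 to O7, and H8-C8 breaks. Which other bond is gone? C2-O9 breaks. What happens to the bonds in between? In the drawing, C8-C2 rises to a double bond, O9-C1 rises to a double bond, and C1-O7 drops to a single bond. At the transition state the reacting atoms form a ring of six atoms: C8, H8, O7, C1, O9 and C2.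

The energies are electronic, in the gas phase; the geometries come from B3LYP-D3(BJ)/def2-SVP and stay the same at both levels; each reaction energy is taken between the separate, relaxed molecules of the two sides. From B3LYP/def2-SVP to B3LYP-D3(BJ)/def2-SVP this step's reaction energy goes from 16.9 kcal/mol to 20.9 kcal/mol: the reaction energy shifts by +4.0 kcal/mol. Within the class, over 220 counted steps, the shift has its median at +4.8 kcal/mol; +3.9 kcal/mol to +6.5 kcal/mol holds eight of ten; this step is among those counted and lies inside that span. On a further step of the class, the class's rule gives its reaction energy at B3LYP-D3(BJ)/def2-SVP as the one at B3LYP/def2-SVP plus 4.8 kcal/mol, give or take 1.7 kcal/mol, that span's farthest reach from its median; the margin is on the shift between the two levels alone, not on how accurate either level is. This step by the rule: 16.9 kcal/mol plus 4.8 kcal/mol comes to 21.7 kcal/mol; the value computed at B3LYP-D3(BJ)/def2-SVP is 20.9 kcal/mol; the difference, 0.8 kcal/mol, is inside the margin.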